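`O=[S:4]1(=O)[CH2:8][C:1](c2ccccc2Cl)=[C:9](C(F)(F)F)[CH2:2]1`

Five atoms make up the ring of the reactant: S4, the two methylene carbons C8 and C2 bonded to it, and the alkene carbons C1 and C9. S4 carries two oxygens. C1, bonded to C8, bears a phenyl ring with a chlorine on the carbon next to the point of attachment. C9, bonded to C2, bears the trifluoromethyl group. The two ends of the ring double bond thus carry different groups, and the two methylene carbons are distinct as well.

The change as drawn is `O=[S:4]1(=O)[CH2:8][C:1](c2ccccc2Cl)=[C:9](C(F)(F)F)[CH2:2]1>>O=[S:4]=O.FC(F)(F)[C:9]([C:1](c1ccccc1Cl)=[CH2:8])=[CH2:2]`.

As drawn, from left to right, this step is a cheletropic loss of sulfur dioxide from a 3-sulfolene to a diene.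

Reading the two sides against each other, C8-S4 and C2-S4 break, and sulfur leaves with its two oxygens as `O=S=O`. C8-C1 and C9-C2 each rise to a double bond, and C1-C9 drops to a single bond. What remains of the ring is the open-chain diene `C=C(C(=C)C(F)(F)F)c1ccccc1Cl`.

This step has a saddle point, and the height of that one point can be quoted as several numbers, all of them correct. From where is the height counted? What becomes of it when the same geometries are taken to other levels? And what happens to it in a continuum medium?

A convention comes first: barriers are counted from the reactant at its lowest located minimum; unless something else is named they are given in electronic energy, in the gas phase, at ωB97M-V/def2-TZVP//B3LYP-D3(BJ)/def2-SVP. On that footing, the step has a barrier of 34.5 kcal/mol in electronic energy above the reactant at its lowest located minimum at ωB97M-V/def2-TZVP//B3LYP-D3(BJ)/def2-SVP in the gas phase.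

The path also has a minimum at its reactant end, which is a starting point of its own. Counted that way, the step has a barrier of 34.5 kcal/mol in electronic energy above the minimum at the reactant end of the path at ωB97M-V/def2-TZVP//B3LYP-D3(BJ)/def2-SVP in the gas phase.

Now the level, with the geometries held as they are. The barrier in electronic energy above the reactant at its lowest located minimum in the gas phase, always with the saddle point and the minima on both sides as optimised at B3LYP-D3(BJ)/def2-SVP, comes to 20.5 kcal/mol at B3LYP-D3(BJ)/def2-SVP, 30.1 kcal/mol at M06-2X/6-31G(d), 29.3 kcal/mol at ωB97X-D/def2-SVP and 34.5 kcal/mol at ωB97M-V/def2-TZVP.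

Two of those figures can also be read as shifts from the level of the geometry itself. Set against B3LYP-D3(BJ)/def2-SVP, M06-2X/6-31G(d)//B3LYP-D3(BJ)/def2-SVP raises the barrier, counted from the reactant at its lowest located minimum, by 9.6 kcal/mol, both in electronic energy in the gas phase. Set against B3LYP-D3(BJ)/def2-SVP, ωB97X-D/def2-SVP//B3LYP-D3(BJ)/def2-SVP raises the barrier, counted from the reactant at its lowest located minimum, by 8.8 kcal/mol, both in electronic energy in the gas phase.

The medium comes last, in four settings that pair two solvents with two continuum models. Going from the gas phase to a conductor-like polarizable continuum model of acetonitrile at B3LYP-D3(BJ)/def2-SVP, in electronic energy, raises the barrier, counted from the reactant at its lowest located minimum, by 1.4 kcal/mol. Going from the gas phase to the SMD (solvation model based on density) continuum model of acetonitrile at B3LYP-D3(BJ)/def2-SVP, in electronic energy, raises the barrier, counted from the reactant at its lowest located minimum, by 1.8 kcal/mol. Going from the gas phase to a conductor-like polarizable continuum model of toluene at B3LYP-D3(BJ)/def2-SVP, in electronic energy, moves the barrier, counted from the reactant at its lowest located minimum, by 0.9 kcal/mol, which counts as about the same. Going from the gas phase to the SMD (solvation model based on density) continuum model of toluene at B3LYP-D3(BJ)/def2-SVP, in electronic energy, raises the barrier, counted from the reactant at its lowest located minimum, by 1.3 kcal/mol.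

Where does the step lead, once the two products have formed?

The path ends with a reaction energy of 1.4 kcal/mol in electronic energy between the minima at the two ends of the path at B3LYP-D3(BJ)/def2-SVP in the gas phase.

The step closes on a reaction energy of 13.4 kcal/mol in electronic energy between the minima at the two ends of the path at ωB97M-V/def2-TZVP//B3LYP-D3(BJ)/def2-SVP in the gas phase.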